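Methyl and amino groups flank the ring oxygen of the molecule on the left of `C[CH:8]1C[N:2]=[C:7](N)[O:6]1>>C[C-:8]1C[NH+:2]=[C:7](N)[O:6]1`. This step is classed by the bonds that change in it: a hydrogen-nitrogen bond forms and a carbon-hydrogen bond breaks; the other members are steps that start from one molecule, taken from two public data sets and computed anew, that share this pattern. In the steps of one class the same bonds change and the same ones share an atom; the members have at most 9 non-hydrogen atoms. The reactant is a neutral molecule with a five-membered ring made up of O6, C7, N2, a methylene carbon and C8. C8 carries the methyl group and the hydrogen H8, and its two ring bonds go to O6 and to the methylene carbon. C7 stands between O6 and N2 and carries the amino group. N2 is joined to C7 by a double bond and to the methylene carbon by a single bond, and it bears no hydrogen. C8 and N2 are both attached to that methylene carbon, which separates them in the ring by one atom. H8 passes between these two ring atoms within the one molecule: the C8-H8 bond breaks and the N2-H8 bond forms. The product is a charge-separated isomer of the reactant, in which C8 bears a formal negative charge beside its methyl group, and N2 bears the former H8 and a formal positive charge. In this class one molecule passes through the saddle point; level, geometries and harmonic frequencies: B3LYP-D3(BJ)/def2-SVP, gas phase; both barriers count from the minimum at the reactant end of the path. A barrier with zero-point energy is the electronic barrier plus the change in the energy that vibrations retain at absolute zero. -4.2 kcal/mol: that is the correction of this step, whose barrier is 79.2 kcal/mol in electronic energy and 75.0 kcal/mol with zero-point energy. 197 steps counted for the class: a median correction of -3.7 kcal/mol, four in five between -4.3 kcal/mol and -3.2 kcal/mol; this step's correction lies inside that range. An estimate for a further step of the class: its electronic barrier with 3.7 kcal/mol taken off, give or take 0.6 kcal/mol; at least four counted steps in five bear that out. Here: 75.5 kcal/mol with the median correction, 75.0 kcal/mol by the calculation: 0.5 kcal/mol apart, inside the margin.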